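`O=[C:5]1[CH:6]=[CH:9][C@H:1]1c1ccco1`

Both four-membered rings carry their one substituent on C1, the ring carbon joined to the carbonyl carbon C5. That substituent is a 2-furyl group, bound through a ring carbon, in one member and a trimethylsiloxy group, bound through oxygen, in the other. For the 2-furyl member the step is drawn as `O=[C:5]1[CH:6]=[CH:9][C@H:1]1c1ccco1>>O=[C:5]=[CH:6]/[CH:9]=[CH:1]\c1ccco1`, and for the trimethylsiloxy member as `C[Si](C)(C)O[C@@H:1]1[CH:9]=[CH:6][C:5]1=O>>C[Si](C)(C)O/[CH:1]=[CH:9]\[CH:6]=[C:5]=O`. In each, C5-C1 breaks, so the exchanged group stands directly on an atom that loses a bond. C5-C6 rises to a double bond, C9-C1 rises to a double bond, and C6-C9 drops to a single bond. Nothing else differs between the two reactions.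

How far does the barrier move when one group takes the place of the other? What differs between the two saddle points, at C5-C1 and at the atoms on either end of it? Here the level is ωB97M-V/def2-TZVP//B3LYP-D3(BJ)/def2-SVP in the gas phase, energies are told in electronic energy and a barrier is measured from the minimum at the reactant end of the path, save where something else is named. In the calculation, going from the trimethylsiloxy member to the 2-furyl member lowers the barrier in electronic energy above the minimum at the reactant end of the path at ωB97M-V/def2-TZVP//B3LYP-D3(BJ)/def2-SVP in the gas phase by 9.1 kcal/mol, from 37.8 kcal/mol to 28.7 kcal/mol. The same pair can be read once more with the method that supplied the geometries. There the calculation has a barrier for the 2-furyl member of 24.3 kcal/mol in electronic energy above the minimum at the reactant end of the path at B3LYP-D3(BJ)/def2-SVP in the gas phase. Beside it stands a barrier for the trimethylsiloxy member of 34.1 kcal/mol in electronic energy above the minimum at the reactant end of the path at B3LYP-D3(BJ)/def2-SVP in the gas phase.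

Now the saddle points, beginning with the bond that carries the exchanged group at one end. Charges are IAO charges and bond orders are Wiberg bond orders in the IAO basis, at B3LYP-D3(BJ)/def2-SVP. In the optimised structures, C5-C1 at the transition state of the trimethylsiloxy member, 2.10 Å, is shorter than that bond at the transition state of the 2-furyl member, 2.15 Å. Where along the path do the saddle points stand? The transition state is central in both members. And where does each step end? The reaction energy in electronic energy between the minima at the two ends of the path at ωB97M-V/def2-TZVP//B3LYP-D3(BJ)/def2-SVP in the gas phase for the trimethylsiloxy member, -7.2 kcal/mol, and that for the 2-furyl member, -6.3 kcal/mol, are about the same.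

The exchanged group stands on C1. The atom to look at next is C1 itself. At the saddle point, the charge on C1 at the transition state of the trimethylsiloxy member, 0.00 e, is more positive than that at the transition state of the 2-furyl member, -0.24 e. The opposite end of the breaking bond is the carbonyl carbon C5. There, the charge on C5 at the transition state of the 2-furyl member, 0.41 e, is more positive than that at the transition state of the trimethylsiloxy member, 0.36 e. Does the charge on C5 go along with the barrier here? In this pair the lower barrier in electronic energy above the minimum at the reactant end of the path at ωB97M-V/def2-TZVP//B3LYP-D3(BJ)/def2-SVP in the gas phase goes with the more positive charge on C5 at the transition state.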